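Which bonds have to be made and broken in `O=[C:9]=[CH:7]Cl.C[CH:4]=[O:1]>>C[C@@H:4]1[C@H:7](Cl)[C:9](=O)[O:1]1`, and what sits at each reacting atom?

As drawn, from left to right, this step is a [2+2] cycloaddition of a ketene with a carbonyl compound to a beta-lactone.

Start with the bonds: C7-C4 and C9-O1 are the new bonds on the product side. Neither pair of atoms is bonded on the reactant side. No pair of atoms comes apart completely: C7-C9 drops to a single bond, and C4-O1 drops to a single bond. Now take the molecules one by one. On the left stands the ketene `O=[C:9]=[CH:7]Cl`: C9 is its central carbon, doubly bonded to C7 and to its own oxygen, and C7 bears a chlorine and a hydrogen. Beside it stands the aldehyde `C[CH:4]=[O:1]`, whose C4 bears a methyl group and a hydrogen and is doubly bonded to O1. On the right stands one molecule, the beta-lactone `C[C@@H:4]1[C@H:7](Cl)[C:9](=O)[O:1]1`, whose ring has four atoms, three carbons and one oxygen. In it, C4 and C7 are stereocentres as drawn, and C9 is the carbonyl carbon of the lactone.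

Each reaction energy is taken between the separate, relaxed molecules of the two sides; electronic energies in the gas phase are used throughout; one set of geometries, optimised at B3LYP-D3(BJ)/def2-SVP, serves both levels. From B3LYP/def2-SVP to B3LYP-D3(BJ)/def2-SVP this step's reaction energy goes from -33.2 kcal/mol to -37.9 kcal/mol: a shift of -4.7 kcal/mol. Within the class, over 383 counted steps, shifts run from -7.2 kcal/mol to -4.3 kcal/mol in eight cases of ten, with a median of -5.6 kcal/mol; this step, one of those counted, lies inside that span. On a further step of the class, the class's rule gives its reaction energy at B3LYP-D3(BJ)/def2-SVP as the one at B3LYP/def2-SVP less 5.6 kcal/mol; the margin is 1.6 kcal/mol, that span's farthest reach from its median; the margin tells how well the one level can stand in for the other in this class, not how accurate either is. For this step the rule yields -33.2 kcal/mol less 5.6 kcal/mol, that is -38.8 kcal/mol, where B3LYP-D3(BJ)/def2-SVP gives -37.9 kcal/mol; the difference, 0.9 kcal/mol, is inside the margin.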